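Two rearrangements stand side by side, alike in everything but one group. The 4-pyridyl member runs `c1cc(/[CH:4]=[CH:5]/[O:3][CH2:9][C:1]#[CH:8])ccn1>>c1cc([C@@H:4]([CH:8]=[C:1]=[CH2:9])[CH:5]=[O:3])ccn1`, and the ethoxycarbonyl member runs `CCOC(=O)/[CH:4]=[CH:5]/[O:3][CH2:9][C:1]#[CH:8]>>CCOC(=O)[C@H:4]([CH:8]=[C:1]=[CH2:9])[CH:5]=[O:3]`.

In each reactant a double bond joins C4 and C5, C5 carries O3, and O3 carries the methylene carbon C9. C9 is joined to C1, whose triple bond ends at C8. The varied group stands on C4: the 4-pyridyl group joins it through a ring carbon, the ethoxycarbonyl group through its carbonyl carbon. C4 is an atom that gains a bond, as C4-C8 forms while O3-C9 breaks. C5-O3 rises to a double bond, and C4-C5 drops to a single bond.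

Two questions stay open. How high is the barrier with each group on C4? And what does the transition state of each member look like?

The barrier comes next. For the energies, the level is ωB97M-V/def2-TZVP//B3LYP-D3(BJ)/def2-SVP in the gas phase and the energies are given in electronic energy, unless something else is named; a barrier is counted from the reactant at its lowest located minimum. In the calculation, going from the ethoxycarbonyl member to the 4-pyridyl member lowers the barrier in electronic energy above the reactant at its lowest located minimum at ωB97M-V/def2-TZVP//B3LYP-D3(BJ)/def2-SVP in the gas phase by 3.0 kcal/mol, from 34.7 kcal/mol to 31.7 kcal/mol.

Now the transition states. For what follows, the bond orders are of Wiberg's kind, in the IAO basis and the charges are IAO charges, at B3LYP-D3(BJ)/def2-SVP. In each member the reacting atoms C4, C5, O3, C9, C1 and C8 form a ring of six atoms at the transition state. In the ethoxycarbonyl member the arrangement is s-cis, with the oxygen of the carbonyl group on C4 on the same side of its bond to C4 as the double bond C4-C5. As for the place on the path, the transition state is early in both members.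

The group sits on one end of the forming bond C4-C8. What charge does C4 carry there? The charge on C4 at the transition state of the 4-pyridyl member, -0.17 e, is more positive than that at the transition state of the ethoxycarbonyl member, -0.23 e.

The other atoms come next: C8 at the other end of that bond, and O3 and C9 at the two ends of the breaking bond O3-C9. What do their charges show, how far have the two bonds come, and how evenly? The two members are about the same in the mean share of their change in bond order that the two forming and breaking bonds have made, the charge on O3, the charge on C9, the charge on C8 and the synchronicity, all at the transition state.

Where does each step end? Each product has an aldehyde group at C5, and C4 carries the chain of C8, C1 and C9 joined by two double bonds. Between the two sides of the step, the reaction energy in electronic energy between the separate, relaxed molecules of the two sides at ωB97M-V/def2-TZVP//B3LYP-D3(BJ)/def2-SVP in the gas phase for the 4-pyridyl member, -18.9 kcal/mol, is lower than that for the ethoxycarbonyl member, -15.7 kcal/mol.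

Last comes the same pair of barriers at the level of the geometries: the barrier in electronic energy above the reactant at its lowest located minimum at B3LYP-D3(BJ)/def2-SVP in the gas phase for the 4-pyridyl member, 27.4 kcal/mol, is lower than that for the ethoxycarbonyl member, 30.2 kcal/mol.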